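`CS[C:10]1=[C:2](C)[C@@H:8]2[C:1](C)=[CH:6][C@H:3]1[C:11](=O)[O:7]2>>CS[c:10]1[cH:3][cH:6][c:1](C)[cH:8][c:2]1C.O=[C:11]=[O:7]`

`CO[C:1]1=[CH:6][C@@H:3]2[C:11](=O)[O:7][C@H:8]1[C:2](C)=[C:10]2SC>>CO[c:1]1[cH:6][cH:3][c:10](SC)[c:2](C)[cH:8]1.O=[C:11]=[O:7]`

The pair shown is made of two reactions of a single class: from left to right as drawn, a retro-Diels-Alder loss of carbon dioxide from the bicyclic adduct of a 2-pyrone and an alkyne each time.

One change between the two structures: the group on C1, a methyl group in the methyl member and a methoxy group in the methoxy member. Left-hand side of each member: one bicyclic lactone. Its six-membered carbon ring runs C10, C2, C8, C1, C6, C3, with double bonds at C10-C2 and C6-C1, and C11 and O7 bridge C3 and C8. A methylthio group sits on C10, a methyl group on C2. Right-hand side of each member: a substituted benzene plus carbon dioxide. For both members, C3-C11 breaks and C8-O7 breaks. No bond forms between atoms that were unbonded on the left. C11 and O7 end up in carbon dioxide, where O7-C11 rises to a double bond. C6-C1 and C10-C2 are drawn double on the left, C3-C6, C3-C10, C1-C8 and C8-C2 single; on the right all six are bonds of the benzene ring. Now the changed group. It stands on C1 on both sides. C1 is an atom of C6-C1 and C1-C8, next to C8, which holds O7 on the left. C3, which holds C11 there, is two bonds away from C1, through C6.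

Neither kind of energy has structures of its own: structures and harmonic frequencies are those of B3LYP-D3(BJ)/def2-SVP; the four reaction energies are computed at B3LYP-D3(BJ)/def2-SVP for the gas phase; either member's reaction energy is a difference between the separate, relaxed molecules of the two sides: right-hand side less left-hand side; lower means further towards the negative; at 1.0 kcal/mol or less apart, two reaction energies are too close to call; the conditions behind a free energy are an ideal gas at 1 atm for each molecule, and 298.15 K; where one molecule becomes two, vibration is traded for the free motion of a further molecule, and the entropy so gained puts the reaction energy in free energy below the electronic one.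

The methyl member has a reaction energy of -42.9 kcal/mol in electronic energy, the methoxy member one of -42.2 kcal/mol: a difference of 0.7 kcal/mol, too close to call.

In free energy the reaction energy of the methyl member is -56.9 kcal/mol and that of the methoxy member -55.6 kcal/mol; the two differ by 1.3 kcal/mol, with the methyl member the lower.

On paper, the methoxy member's reaction forwards and the methyl member's backwards add up to an exchange, whose energy is the methoxy member's reaction energy less the methyl member's.

The shifts from electronic energy to free energy are -14.0 kcal/mol (the methyl member) and -13.4 kcal/mol (the methoxy member); the difference reads +0.7 kcal/mol in electronic energy and +1.3 kcal/mol in free energy and so changes by 0.6 kcal/mol.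

For this class the count runs over 326 pairs, which draw on 245 reactions: a pair's difference changes by a median of 0.4 kcal/mol, against 13.4 kcal/mol for a reaction energy alone, both as sizes; in eight pairs out of ten the change is 0.8 kcal/mol or less; 247 pairs can be ranked in electronic energy, and in free energy the ranking is unchanged in 213, reversed in none and lost, as too close, in 34; this pair was itself counted.

For one more pair from the class, take the difference as it stands in electronic energy and use that value in free energy: eight pairs out of ten stay within 0.8 kcal/mol; the lower member stays the lower in 213 of 247 pairs that can be ranked; for a single reaction energy the median shift is 13.4 kcal/mol, two times the difference's 0.4 kcal/mol or more; the counts compare one setting with the other and give no verdict on the harmonic treatment.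

For this pair the rule is off by 0.6 kcal/mol, a miss within the 0.8 kcal/mol that covers eight pairs in ten; in electronic energy no lower member can be named, while in free energy the methyl member lies lower.

How often such an estimate holds was counted on some computed cases of the class; for further cases it may hold less often.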